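`C1CC1[C:2]#[CH:3].C[B:5](C)[Cl:9]`

C2-B5 and C3-Cl9 have to form and B5-Cl9 has to break in `C1CC1[C:2]#[CH:3].C[B:5](C)[Cl:9]>>C[B:5](C)/[C:2](C1CC1)=[CH:3]\[Cl:9]`. The step drawn here, read from left to right, is a haloboration of an alkyne, boron and the halogen adding to one side over four centres. Partner A is `[CH:3]#[C:2]C1CC1`, which bears C2 and C3, and partner B is `C[B:5](C)[Cl:9]`, which bears B5 and Cl9. Partner A carries a three-membered ring. That ring stands on C2, and C3 bears a hydrogen. B5 keeps its two methyl groups, and the C2-C3 triple bond ends up as a double bond in the product. The chlorine has to move from B5 over to C3, and boron has to end up on C2, the carbon with the ring.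

Which way round do the frontier orbitals of the two partners lie closer in energy? In the calculation, the gap from the HOMO of partner A to the LUMO of partner B at B3LYP-D3(BJ)/def2-SVP, 6.2 eV, is smaller than the gap from the HOMO of partner B to the LUMO of partner A at B3LYP-D3(BJ)/def2-SVP, 8.7 eV. Does the step pass through an intermediate, or does it go straight over? The path has a single stage.

What does the saddle point look like? The charges are IAO charges and the bond orders are of Wiberg's kind, in the IAO basis, at B3LYP-D3(BJ)/def2-SVP. The optimised structure there has lengths of 1.73 Å for C2-B5 and 2.37 Å for C3-Cl9 and 2.02 Å for B5-Cl9 at the transition state. To judge those distances, the path starts from a B5-Cl9 distance of 1.79 Å at the reactant end of the path, and it ends with a C2-B5 distance of 1.58 Å at the product end of the path and a C3-Cl9 distance of 1.76 Å. How far has each new bond come? C2-B5 has covered 62% of the way to its product bond order at the transition state, and C3-Cl9 has covered 29% of the way to its product bond order. And the bond that has to break, the one from boron to chlorine? B5-Cl9 has covered 41% of the way to its product bond order, and C2-B5 is further along than B5-Cl9 at the transition state. What about the two bonds of the chlorine, one going and one coming? Along the path C3-Cl9 and B5-Cl9 change together. Where does that leave the saddle point between reactant and product? The three forming and breaking bonds have made 44% of their change in bond order on average at the transition state, and the saddle point is central.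

Now the cost. Unless something else is named, barriers are counted from the complex of the two partners and given in electronic energy, in the gas phase, at ωB97M-V/def2-TZVP//B3LYP-D3(BJ)/def2-SVP. Getting over the saddle point takes a 23.9 kcal/mol barrier above the complex of the two partners, in electronic energy at ωB97M-V/def2-TZVP//B3LYP-D3(BJ)/def2-SVP in the gas phase. Where does the step end? The calculation puts it at a reaction energy that comes to -4.7 kcal/mol between the minima at the two ends of the path, in electronic energy at ωB97M-V/def2-TZVP//B3LYP-D3(BJ)/def2-SVP in the gas phase.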